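`C=CC[N:5]=[N+:6]=[N-:7].C[C:1]#[C:4]c1ccco1`

The bonds we have to make are N5-C4 and N7-C1, and the step that makes them goes on the board as `C=CC[N:5]=[N+:6]=[N-:7].C[C:1]#[C:4]c1ccco1>>C=CC[n:5]1[n:6][n:7][c:1](C)[c:4]1-c1ccco1`. Let us read it atom by atom. N5 carries the allyl group and stands at one end of the chain N5, N6, N7. C4 carries the furan ring, C1 carries the methyl group, and the two are joined by a triple bond. Nothing is drawn as cut: the three nitrogens stay linked in a row, and C1 stays bonded to C4. The new bonds tie the two ends of that chain to the two alkyne carbons, so a five-membered ring closes from N5, N6, N7, C1 and C4.

The step drawn here, read from left to right, is a 1,3-dipolar cycloaddition of an azide to an alkyne.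

We take our structures from one optimisation: the saddle point and the minima on both sides are found at B3LYP-D3(BJ)/def2-SVP, and each other level we talk about today is a single point on those geometries. At that saddle point the reacting atoms form a ring of five atoms, N5, N6, N7, C1 and C4. Three questions go on the board. How high is the barrier at the level of the geometry? What becomes of that number when the basis set changes? What becomes of it when the functional changes as well, and where does the reaction energy stand each time?

Unless the sentence names something else, read every energy as electronic energy at B3LYP-D3(BJ)/def2-SVP in the gas phase and every barrier as measured from the separated molecules.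

We begin with the climb to the saddle point, and the calculation has a 13.4 kcal/mol barrier above the separated molecules, in electronic energy at B3LYP-D3(BJ)/def2-SVP in the gas phase. For the whole step we write a -74.6 kcal/mol reaction energy between the separate, relaxed molecules of the two sides, in electronic energy at B3LYP-D3(BJ)/def2-SVP in the gas phase.

Now we hold on to the name of the functional and change the basis set. Here the saddle point carries an 18.2 kcal/mol barrier above the separated molecules, in electronic energy at B3LYP-D3(BJ)/def2-TZVP//B3LYP-D3(BJ)/def2-SVP in the gas phase. Going from B3LYP-D3(BJ)/def2-SVP to B3LYP-D3(BJ)/def2-TZVP//B3LYP-D3(BJ)/def2-SVP, in electronic energy in the gas phase, raises the barrier, counted from the separated molecules, by 4.8 kcal/mol. The whole step comes to a -65.8 kcal/mol reaction energy between the separate, relaxed molecules of the two sides, in electronic energy at B3LYP-D3(BJ)/def2-TZVP//B3LYP-D3(BJ)/def2-SVP in the gas phase.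

Last we keep that basis set and change the name of the functional. The saddle point now carries a 19.6 kcal/mol barrier above the separated molecules, in electronic energy at ωB97M-V/def2-TZVP//B3LYP-D3(BJ)/def2-SVP in the gas phase. The whole step comes to a -74.5 kcal/mol reaction energy between the separate, relaxed molecules of the two sides, in electronic energy at ωB97M-V/def2-TZVP//B3LYP-D3(BJ)/def2-SVP in the gas phase. Going from B3LYP-D3(BJ)/def2-SVP to ωB97M-V/def2-TZVP//B3LYP-D3(BJ)/def2-SVP, in electronic energy in the gas phase, raises the barrier, counted from the separated molecules, by 6.2 kcal/mol.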